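`Fc1ccccc1/[CH:9]=[CH:3]\[CH2:7][O:1][C:8](C(F)(F)F)=[NH:6]`

N6-C9 is the bond to make and O1-C7 the bond to break in `Fc1ccccc1/[CH:9]=[CH:3]\[CH2:7][O:1][C:8](C(F)(F)F)=[NH:6]>>Fc1ccccc1[C@H:9]([NH:6][C:8](C(F)(F)F)=[O:1])[CH:3]=[CH2:7]`. As drawn, from left to right, this step is a [3,3]-sigmatropic rearrangement of an allylic imidate to an amide (the Overman type).

The reactant `[NH:6]=[C:8]([O:1][CH2:7]/[CH:3]=[CH:9]\c1ccccc1F)C(F)(F)F` is the imidate. Its C8 carries the trifluoromethyl group, a single bond to O1 and a double bond to N6, and N6 bears one hydrogen. O1 is attached to the methylene carbon C7, C7 to C3, and C3 is joined by a double bond to C9. Across that double bond, C7 and the aryl group on C9 stand cis as drawn. The aryl group is a six-membered carbon ring with a fluorine on the ring carbon next to the one attached to C9.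

The product `[CH2:7]=[CH:3][C@@H:9]([NH:6][C:8](=[O:1])C(F)(F)F)c1ccccc1F` is the amide. N6 stands between C8 and C9 and bears one hydrogen. N6-C8 drops to a single bond, and C8-O1 rises to a double bond, which gives a carbonyl group on the carbon with the trifluoromethyl group. O1 is bonded to C8 alone. At the other end of the chain, C3-C9 drops to a single bond and C7-C3 rises to a double bond, and C7 is now the methylene end of a terminal vinyl group. C9 is a stereocentre as drawn, with four different partners: N6, C3, the aryl group and one hydrogen.

The geometries come from B3LYP-D3(BJ)/def2-SVP and stay the same at both levels; by reaction energy is meant the difference between the reactant and the product, each at its lowest located minimum; the energies are electronic, in the gas phase. This step's reaction energy reads -17.0 kcal/mol at B3LYP-D3(BJ)/def2-SVP and -15.0 kcal/mol at B3LYP-D3(BJ)/def2-TZVP; that is a shift of +2.0 kcal/mol. For this class (279 counted steps), the shift has its median at +1.6 kcal/mol; +0.6 kcal/mol to +2.5 kcal/mol holds eight of ten; among those counted, this step lies inside that span. As to a further step of the class, add 1.6 kcal/mol to the value at B3LYP-D3(BJ)/def2-SVP, and the result estimates that step's reaction energy at B3LYP-D3(BJ)/def2-TZVP; 1.0 kcal/mol is the margin, as far as that span reaches from the median; such a margin covers the move from one level to the other and says nothing of the error left at the second. On this step: -17.0 kcal/mol plus 1.6 kcal/mol gives -15.4 kcal/mol; the value computed at B3LYP-D3(BJ)/def2-TZVP is -15.0 kcal/mol, a gap of 0.4 kcal/mol, inside the margin.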